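`C[C:9]([CH:5]=[CH2:4])=[CH2:6].O=[N+]([O-])/[CH:7]=[CH:8]/C(F)(F)F`

What happens to the reaction of this diene when the methyl group on C9 is replaced by a bromo group?

How high is the barrier after that one change, and where at the transition state does the change appear? Let us begin with the two reactions as drawn. The methyl member is `C[C:9]([CH:5]=[CH2:4])=[CH2:6].O=[N+]([O-])/[CH:7]=[CH:8]/C(F)(F)F>>C[C:9]1=[CH:5][CH2:4][C@@H:8](C(F)(F)F)[C@H:7]([N+](=O)[O-])[CH2:6]1`, and the bromo member is `Br[C:9]([CH:5]=[CH2:4])=[CH2:6].O=[N+]([O-])/[CH:7]=[CH:8]/C(F)(F)F>>O=[N+]([O-])[C@H:7]1[CH2:6][C:9](Br)=[CH:5][CH2:4][C@@H:8]1C(F)(F)F`.

Read the diene from one end to the other. In `C[C:9]([CH:5]=[CH2:4])=[CH2:6]` the chain runs C4, C5, C9, C6, with double bonds at both ends of it. Its partner, `O=[N+]([O-])/[CH:7]=[CH:8]/C(F)(F)F`, has C7 and C8 joined by a double bond, with the nitro group on C7 and the trifluoromethyl group on C8. Two bonds form: C4-C8 and C6-C7. A ring of six atoms closes, and C5-C9 rises to a double bond, while C4-C5, C6-C9 and C7-C8 drop to single bonds.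

Now find the group that was changed. It stands on C9, an inner carbon of the diene. C9 makes no new bond to the partner, but it is directly bonded to C6, which does. C4 is reached through C5. The changed group therefore sits next to one reacting atom, C6, and one atom away from the other, C4. Does the barrier respond to this change? Does the new bond at C6 differ between the members, and what of the new bond at C4?

A word on the energies: unless something else is named, an energy here is an electronic energy at ωB97M-V/def2-TZVP on geometries from B3LYP-D3(BJ)/def2-SVP in the gas phase and a barrier is counted from the separated molecules. Now the barrier itself: from the methyl member to the bromo member the barrier in electronic energy above the separated molecules at ωB97M-V/def2-TZVP//B3LYP-D3(BJ)/def2-SVP in the gas phase goes up by 2.0 kcal/mol, from 11.1 kcal/mol to 13.1 kcal/mol.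

Next, look at each transition state. In each member the reacting atoms form a ring of six atoms, and the arrangement is endo. Begin at C6, the atom beside the changed group: C6-C7 at the transition state of the methyl member, 2.36 Å, is longer than that bond at the transition state of the bromo member, 2.32 Å. Then move to the other end of the diene, at C4: C4-C8 at the transition state of the bromo member, 2.26 Å, is longer than that bond at the transition state of the methyl member, 2.21 Å.

What do the two new bonds look like inside each member? C4-C8 at the transition state of the methyl member, 2.21 Å, is shorter than C6-C7, 2.36 Å, and C6-C7 at the transition state of the bromo member, 2.32 Å, is longer than C4-C8, 2.26 Å.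

Lengths are one measure, and bond orders are another. The bond orders are of Wiberg's kind, in the IAO basis, at B3LYP-D3(BJ)/def2-SVP. On that measure, the two members are about the same in the share of its change in bond order that C4-C8 has made and the share of its change in bond order that C6-C7 has made, all at the transition state. As for the position of the saddle point along the path, the transition state is early in both members.

Where does the step end? Looking across to the products, the reaction energy in electronic energy between the separate, relaxed molecules of the two sides at ωB97M-V/def2-TZVP//B3LYP-D3(BJ)/def2-SVP in the gas phase for the methyl member, -55.7 kcal/mol, and that for the bromo member, -55.0 kcal/mol, are about the same.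

Finally, here is the same pair of barriers from the method that supplied the geometries: the barrier in electronic energy above the separated molecules at B3LYP-D3(BJ)/def2-SVP in the gas phase for the methyl member, 2.9 kcal/mol, is lower than that for the bromo member, 5.5 kcal/mol.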